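On seeing `[C@@]1(c2c(O)[c:3]([O:7][C:4](C)([CH:8]=[CH2:2])C)[cH:10][c:11]([cH:5]2)C)(C)C(CCC1)(C)C>>OC1[C:3]([C@@H:10]([C:11](C)=[CH:5]C=1[C@@]1(C(C)(C)CCC1)C)[CH2:2][CH:8]=[C:4](C)C)=[O:7]`, the forecaster thought that the benzene ring of the reactant would be the costly part. This is the Claisen rearrangement of an allyl aryl ether.

The reactant holds a benzene ring with a hydroxyl group on one carbon and the ether oxygen O7 on the neighbouring carbon C3. C10 is the ring carbon next to C3 on the other side, and it carries a hydrogen, while C11 beyond it bears a methyl group. O7 is bonded to C4, a carbon with two methyl groups, and C8 links C4 to the vinyl end C2. Between reactant and product, C2-C10 forms and C4-O7 breaks. O7-C3 becomes double, C8-C4 turns into a double bond, and C11-C5 becomes double. C2-C8 turns into a single bond, and so do C3-C10 and C10-C11. The six-membered ring of the product is no longer a benzene ring.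

The forecaster judged that this loss would weigh heavily on the barrier of a plain ether. It reasoned that two features would ease the climb here. The forecaster argued that the tertiary centre C4 would have a weak bond to oxygen. It expected a partial positive charge on that centre to be well stabilised in a polar transition state. The hydroxyl group next to O7 should give a small further help. The forecaster reasoned that this group would donate electron density and would make a weak contact with O7 as O7 gained carbonyl character. The forecaster thought that the remote cyclopentyl substituent and the methyl group on C11 would matter little.

The forecaster pictured the saddle point as loose, with the allyl fragment weakly bound at both ends. It reasoned that the tertiary centre would make cleavage run ahead of bond formation, and it expected C4-O7 to be strongly stretched. It expected C2-C10 to be the longer of the two, because C2 would reach C10 late.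

Behind the structures and energies stands OrbMol v2, which is a neural network potential. Throughout, gas-phase electronic energy is meant, counted from the minimum on the reactant side. For the climb to the saddle point, the calculation yields a 29.2 kcal/mol barrier. The blind forecast of 31.0 kcal/mol for the barrier ended up 1.8 kcal/mol too high. The step as a whole has a reaction energy that comes to 2.8 kcal/mol between the path's two minima. The barrier belongs to one starting conformer.

For the bonds, GFN2-xTB provided the Wiberg bond orders. The two bonds drawn as forming and breaking show a C2-C10 bond order of 0.30 in the transition state and a C4-O7 bond order of 0.28. The ring bonds at C10 show a C3-C10 bond order of 1.22 and a C10-C11 bond order of 1.25. The link between the ring and the oxygen has an O7-C3 bond order of 1.40. The allyl unit shows a C8-C4 bond order of 1.39 and a C2-C8 bond order of 1.51. In the ring, the bond to C5 has a C11-C5 bond order of 1.54.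

The distances come next. The ether link of the reactant has C4-O7 at 1.46 Å at the start of the path. The saddle point has C4-O7 measuring 2.12 Å at the saddle. The guess of 2.35 Å for C4-O7 ended up 0.23 Å too long. The new bond in the product has C2-C10 at 1.57 Å at the path's end. The saddle point shows C2-C10 measuring 2.20 Å at the transition state. The forecast of 2.50 Å for C2-C10 turned out 0.30 Å too long. The potential mimics ωB97M-V in def2-TZVPD. To match DFT on similar steps, the energy of the saddle point was lowered by three tenths of a kcal/mol. A hydrogen bond that is not drawn joins a hydroxyl hydrogen to O7 at all three points.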